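I start from the drawing: `FC(F)[C:3]#[N+:1][N-:7]c1ccccc1.FC(F)(F)[N:9]=[CH2:2]>>FC(F)[C:3]1=[N:1][N:7](c2ccccc2)[CH2:2][N:9]1C(F)(F)F`. C3 carries a difluoromethyl group, N7 carries a phenyl ring, N9 carries a trifluoromethyl group, and C2 is a methylene end with two hydrogens. Partner A is `FC(F)[C:3]#[N+:1][N-:7]c1ccccc1`, which bears N1, C3 and N7, and partner B is `[CH2:2]=[N:9]C(F)(F)F`, which bears C2 and N9.

As drawn, from left to right, this step is a 1,3-dipolar cycloaddition of a nitrile imine to an imine.

One convention comes next, and I fix it now: by bond order is meant the Wiberg bond order in the IAO basis, by charge the IAO charge, at B3LYP-D3(BJ)/def2-SVP.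

Now I count what has to change. Two bonds form: C3 must meet N9, and N7 must meet C2. The new ring holds five atoms: C3, N1, N7, C2 and N9. N9-C2 drops to a single bond. C3-N1 is drawn triple on the left and double on the right. No bond breaks as drawn. N1 and N7 stay bonded to each other. N1 bears a formal positive charge on the left and N7 a formal negative one, and the product is drawn with no formal charges. That settles the drawing. The open questions come one at a time.

How long are the forming bonds at the saddle point? The optimised structure, with a single imaginary frequency of 225i cm-1, has C3-N9 at 2.23 Å and N7-C2 at 2.31 Å at the transition state. And at the other end? There I find C3-N9 measuring 1.42 Å at the product end of the path and N7-C2 measuring 1.46 Å.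

How far has each new bond come? The calculation has C3-N9 with a bond order of 0.21 at the transition state and N7-C2 with a bond order of 0.23. In terms of progress, C3-N9 has made 20% of its change in bond order, and N7-C2 has made 22% of its change in bond order. Is either one ahead? N7-C2 and C3-N9 are about equally far along at the transition state. And the bonds of the old framework? I read C3-N1 with a bond order of 2.11 at the transition state, N9-C2 with a bond order of 1.67 and N1-N7 with a bond order of 1.42.

Where on the way from reactant to product does this point lie? The transition state is early.

Which partner gives electrons? Partner A has given up 0.09 e of charge at the transition state, and partner B has taken up 0.09 e of charge at the transition state. I check the frontier orbitals next: the gap from the HOMO of partner A to the LUMO of partner B at B3LYP-D3(BJ)/def2-SVP, 4.6 eV, is smaller than the gap from the HOMO of partner B to the LUMO of partner A at B3LYP-D3(BJ)/def2-SVP, 6.5 eV.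

Now I need energies. Energies are given in free energy (low modes after Grimme, 1 M) at ωB97M-V/def2-TZVP//B3LYP-D3(BJ)/def2-SVP in the gas phase and a barrier is counted from the complex of the two partners, unless something else is named.

What does it cost to distort each partner? The electronic distortion energy of partner A at B3LYP-D3(BJ)/def2-SVP in the gas phase, 12.6 kcal/mol, is larger than that of partner B, 3.4 kcal/mol. Once distorted, the pair shows an electronic interaction energy of -17.9 kcal/mol between the two distorted partners at the transition state at B3LYP-D3(BJ)/def2-SVP in the gas phase.

How high is the climb? The calculation arrives at a 9.1 kcal/mol barrier in free energy (low modes after Grimme, 1 M) above the complex of the two partners at ωB97M-V/def2-TZVP//B3LYP-D3(BJ)/def2-SVP in the gas phase.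

Where does the step end? It ends with a reaction energy that comes to -51.6 kcal/mol in free energy (low modes after Grimme, 1 M) between the minima at the two ends of the path at ωB97M-V/def2-TZVP//B3LYP-D3(BJ)/def2-SVP in the gas phase.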